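`[H]/N=[CH:3]/[NH:6]N/[CH:1]=[C:7](/C)N`

A methyl group and an amino group sit on C7, an unlabelled nitrogen and one hydrogen on C1, and a terminal imine nitrogen and one hydrogen on C3 in the step `[H]/N=[CH:3]/[NH:6]N/[CH:1]=[C:7](/C)N>>[H]/N=[CH:3]/[C@@:7](C)(N)[CH:1]1N[NH:6]1`. A carbon-carbon bond forms, a carbon-nitrogen bond forms, a carbon-nitrogen bond breaks and a carbon-carbon double bond becomes a single bond: this pattern the step shares with the other members of its class, steps that start from one molecule, all from two public data sets, all recomputed alike. The sorting looks at the changing bonds and at which of them share an atom, at nothing beyond in the molecule; the members hold up to 10 non-hydrogen atoms. The reactant is a single open chain that runs from the imine group to the carbon bearing the methyl and amino groups. Its imine carbon C3 is bonded to N6, which carries one hydrogen and is joined to the unlabelled nitrogen. That nitrogen also carries one hydrogen and is bonded to C1, one end of the C7-C1 double bond. In the step, the N6-C3 bond breaks, a new N6-C1 bond forms, and a new C7-C3 bond joins the two ends of the chain, while C7-C1 drops to a single bond. At the saddle point the reacting atoms C1, C3, C7 and N6 form a ring of four atoms. The product has a three-membered ring made of C1, N6 and the unlabelled nitrogen, and C7 is a stereocentre bearing the methyl group, the amino group, C1 and the imine carbon C3. On geometries from B3LYP-D3(BJ)/def2-SVP throughout: electronic energies in the gas phase, with barriers from the minimum at the reactant end of the path. From B3LYP/def2-SVP to B3LYP-D3(BJ)/def2-SVP this step's barrier goes from 78.1 kcal/mol to 75.8 kcal/mol: by -2.3 kcal/mol. Of its class 182 steps are computed alike: for them that move has a median of -0.7 kcal/mol, and eight of ten lie between -1.8 kcal/mol and +0.2 kcal/mol: this step lies under the lower end of that span. The class's median move, -0.7 kcal/mol, is smaller than the allowance, so it is the allowance that counts; for a next step of this class computed alike, add the class's median to its barrier at B3LYP/def2-SVP and allow 1.1 kcal/mol either way for the barrier at B3LYP-D3(BJ)/def2-SVP: of the steps counted, eight of ten or more bear that out. This step itself: 78.1 kcal/mol at B3LYP/def2-SVP against 75.8 kcal/mol at B3LYP-D3(BJ)/def2-SVP, 2.3 kcal/mol apart; with the median added 77.4 kcal/mol, 1.6 kcal/mol apart: outside the allowance. This step belongs to the 182 steps counted.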